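The bonds that have to be made and broken are read off the drawn reaction, `CC(C)O[C@H:2]1[CH:8]=[C:4](C)[O:3]1>>CC(C)O/[CH:2]=[CH:8]/[C:4](C)=[O:3]`. O3-C2 breaks. It is the one bond that goes, and no new link between two atoms appears anywhere in the step. The other three changes are changes of order: O3-C4 rises to a double bond, C8-C2 rises to a double bond, and C4-C8 drops to a single bond. The reactant is a four-membered ring of C2, C8, C4 and O3. O3 joins C2 to C4, and the ring double bond runs from C4 to C8. C2 carries a hydrogen and the isopropoxy group and is the one stereocentre as drawn; C4 carries the methyl group, and C8 carries a single hydrogen. Cutting O3-C2 opens this ring, so the product is an open chain running from C2 through C8 to C4, with O3 as a carbonyl oxygen on C4. The substituents stay on their atoms: C4 becomes the carbonyl carbon of a methyl ketone, and C2 becomes the oxygen-bearing end of an enol ether. The bookkeeping of electron pairs is short. Two pairs are redistributed: the pair of O3-C2 and the second pair of C4-C8 become the second pairs of C8-C2 and O3-C4. C8 is bonded to C2 and to C4 in both structures, and its double bond passes from one neighbour to the other. O3 has one single bond to each of C2 and C4 in the ring and a double bond to C4 alone in the chain. C2 is a member of a double bond in the product and is no stereocentre there. That double bond is drawn trans, with the isopropoxy group and the acetyl group on opposite sides of C8-C2. No atom bears a formal charge in either structure as drawn. How high is the barrier to this ring opening?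

Energies are electronic, at B3LYP-D3(BJ)/def2-SVP; the barrier is counted from the minimum at the reactant end of the path; each number in a solvent rests on single points at the gas-phase geometries and is set against the gas phase; 0.5 kcal/mol or less counts as about the same. The calculation gives the ring opening a barrier of 10.0 kcal/mol in the gas phase. In the conductor-like model acetonitrile lowers the barrier by 1.8 kcal/mol and toluene lowers it by 1.0 kcal/mol. In SMD acetonitrile lowers the barrier by 1.5 kcal/mol and toluene lowers it by 0.6 kcal/mol. For each solvent the two continuum models, the conductor-like one and SMD, give barriers within 0.5 kcal/mol of each other. The charges are IAO charges. The labelled atoms are the ring atoms of the reactant as drawn, C2, C8, C4 and O3: O3-C2 breaks, O3-C4 and C8-C2 rise to double bonds, and C4-C8 drops to a single bond. The labelled atoms bear 0.19 e more charge, whatever its sign, at the transition state than at the reactant end of the path. Take 100 steps computed alike whose labelled atoms bear over 0.10 e more charge, signs aside, at the transition state: acetonitrile in the conductor-like model lowers the barrier in 64 of them, leaves it about the same in 20 and raises it in 16; this step is among the 64 with the lower barrier; in SMD acetonitrile lowers this step's barrier.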